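`COC(=O)c1ccc([C:6]2=[C:1](Cl)[CH2:7][C:9](=[O:5])[CH2:8]2)cc1`

Look at the five-membered ring in front of you, and start with what sits on it. C9 is a carbonyl carbon, double-bonded to O5, and its two neighbours in the ring are the methylene carbons C7 and C8. C7 is joined to C1, which carries a chlorine atom. C8 is joined to C6, which carries a benzene ring with a methyl ester group in the para position. C1 and C6 share the ring's one carbon-carbon double bond. Here is the step as drawn: `COC(=O)c1ccc([C:6]2=[C:1](Cl)[CH2:7][C:9](=[O:5])[CH2:8]2)cc1>>COC(=O)c1ccc([C:6]([C:1](Cl)=[CH2:7])=[CH2:8])cc1.[C-:9]#[O+:5]`.

What has to happen? Look at C9: both of its ring bonds must go. C7-C9 breaks and C8-C9 breaks, and C9 leaves with O5 as carbon monoxide, with C9-O5 rising to a triple bond. In the remaining carbon chain, C7-C1 rises to a double bond, C6-C8 rises to a double bond, and C1-C6 drops to a single bond. You arrive at the diene `[CH2:7]=[C:1](Cl)[C:6](=[CH2:8])c1ccc(C(=O)OC)cc1`, with the chlorine atom still on C1 and the benzene ring still on C6. As drawn, from left to right, this step is a cheletropic loss of carbon monoxide from a cyclic ketone to a diene.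

The saddle point of this step and the minima on both sides were optimised at B3LYP-D3(BJ)/def2-SVP. Every other level you meet here is a single point on those geometries. That leaves two questions for you. What does going to each of the other levels do to the barrier? And how high is the barrier at each of them? One convention holds for all that comes: energies are given in electronic energy at B3LYP-D3(BJ)/def2-SVP in the gas phase, unless something else is named, and a barrier is counted from the reactant at its lowest located minimum.

Start with the shifts, one level at a time: going from B3LYP-D3(BJ)/def2-SVP to B3LYP-D3(BJ)/def2-TZVP//B3LYP-D3(BJ)/def2-SVP, in electronic energy in the gas phase, lowers the barrier, counted from the reactant at its lowest located minimum, by 3.8 kcal/mol. What happens with a second functional on that same basis set? Going from B3LYP-D3(BJ)/def2-SVP to PBE0-D3(BJ)/def2-TZVP//B3LYP-D3(BJ)/def2-SVP, in electronic energy in the gas phase, raises the barrier, counted from the reactant at its lowest located minimum, by 3.5 kcal/mol. Now take a third functional, on each of two basis sets. Going from B3LYP-D3(BJ)/def2-SVP to ωB97X-D/def2-SVP//B3LYP-D3(BJ)/def2-SVP, in electronic energy in the gas phase, raises the barrier, counted from the reactant at its lowest located minimum, by 7.8 kcal/mol. With the other basis set, going from B3LYP-D3(BJ)/def2-SVP to ωB97X-D/def2-TZVP//B3LYP-D3(BJ)/def2-SVP, in electronic energy in the gas phase, raises the barrier, counted from the reactant at its lowest located minimum, by 3.9 kcal/mol.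

How high is the barrier itself, then? Keep the same order of levels, with the geometry's own level at the head. In the calculation, on the geometries optimised at B3LYP-D3(BJ)/def2-SVP, the saddle point's and those of the minima on both sides, the barrier in electronic energy above the reactant at its lowest located minimum in the gas phase comes to 57.1 kcal/mol at B3LYP-D3(BJ)/def2-SVP, 53.3 kcal/mol at B3LYP-D3(BJ)/def2-TZVP, 60.6 kcal/mol at PBE0-D3(BJ)/def2-TZVP, 64.9 kcal/mol at ωB97X-D/def2-SVP and 61.0 kcal/mol at ωB97X-D/def2-TZVP.

Now turn to the other end of the path. How far do the separate diene and carbon monoxide lie from the reactant? Keep the same order of levels once more. For this loss of carbon monoxide, the calculation gives a 32.6 kcal/mol reaction energy in electronic energy between the separate, relaxed molecules of the two sides at B3LYP-D3(BJ)/def2-SVP in the gas phase. The next entry is a 25.7 kcal/mol reaction energy in electronic energy between the separate, relaxed molecules of the two sides at B3LYP-D3(BJ)/def2-TZVP//B3LYP-D3(BJ)/def2-SVP in the gas phase. Then you have a 37.1 kcal/mol reaction energy in electronic energy between the separate, relaxed molecules of the two sides at PBE0-D3(BJ)/def2-TZVP//B3LYP-D3(BJ)/def2-SVP in the gas phase. The third functional brings a 35.8 kcal/mol reaction energy in electronic energy between the separate, relaxed molecules of the two sides at ωB97X-D/def2-SVP//B3LYP-D3(BJ)/def2-SVP in the gas phase. Closing the series is a 29.4 kcal/mol reaction energy in electronic energy between the separate, relaxed molecules of the two sides at ωB97X-D/def2-TZVP//B3LYP-D3(BJ)/def2-SVP in the gas phase.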